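`[CH2:4]=[CH:2][CH:7]=[CH2:8].FC[CH:9]=[O:6]>>FC[C@@H:9]1[CH2:4][CH:2]=[CH:7][CH2:8][O:6]1`

`CO/[CH:4]=[CH:2]/[CH:7]=[CH2:8].FC[CH:9]=[O:6]>>CO[C@@H:4]1[CH:2]=[CH:7][CH2:8][O:6][C@H:9]1CF`

One class holds both reactions shown: taken from left to right as drawn, either one is a hetero-Diels-Alder reaction of a diene with a heterodienophile.

In the hydrogen member and the methoxy member alike, the left-hand side holds two separate molecules: a diene with the carbon chain C4, C2, C7, C8, and an aldehyde with a C9-O6 double bond and a fluoromethyl group on C9. The right-hand side of each holds one molecule, built on a six-membered ring of one oxygen and five carbons: O6, C8, C7, C2, C4 and C9. Two bonds form in both reactions and are absent from the left-hand side: C4-C9 and C8-O6. The double bonds C4-C2, C7-C8 and C9-O6 are gone, and each drops to a single bond. C2-C7, drawn single on the left-hand side, rises to a double bond in the ring. One group differs between the two reactions: where the hydrogen member has one of the two hydrogens of its methylene end C4, the methoxy member has a methoxy group, joined through its own oxygen. That group stands directly on C4 on both sides, an atom whose bonds change. On the left-hand side C4 is a terminal carbon of the diene; on the right-hand side it is the ring carbon bonded to C9.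

Only the level changes; the reaction energies stay electronic and in the gas phase; for both members the reaction energy is taken between the separate, relaxed molecules of the two sides, right-hand side less left-hand side; which member has the lower, that is the more negative, reaction energy is said only for differences above 1.0 kcal/mol; the four numbers rest on the structures optimised at B3LYP-D3(BJ)/def2-SVP.

The reaction energies at B3LYP/def2-SVP are -24.7 kcal/mol (the hydrogen member) and -17.4 kcal/mol (the methoxy member): the hydrogen member is lower in reaction energy by 7.3 kcal/mol.

At B3LYP-D3(BJ)/def2-SVP the hydrogen member shows a reaction energy of -30.0 kcal/mol, the methoxy member one of -23.5 kcal/mol; the hydrogen member's reaction energy is the lower of the two, by 6.5 kcal/mol.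

The difference, the methoxy member's reaction energy less the hydrogen member's, is what a formal exchange would cost or give: the methoxy member's reaction forwards together with the hydrogen member's backwards.

Between B3LYP/def2-SVP and B3LYP-D3(BJ)/def2-SVP the shifts in reaction energy are -5.3 kcal/mol for the hydrogen member, -6.1 kcal/mol for the methoxy member; the difference between the two changes by 0.8 kcal/mol, from +7.3 kcal/mol to +6.5 kcal/mol.

From 1,358 reactions of this class 1,499 pairs were formed and counted: one reaction energy shifts by 6.8 kcal/mol and a pair's difference by 0.4 kcal/mol (median sizes); in eight pairs out of ten the difference changes by 1.3 kcal/mol at most; for the 1,148 pairs that can be ranked at B3LYP/def2-SVP, the ranking at B3LYP-D3(BJ)/def2-SVP is the same in 1,013, reversed in 6 and too close to call in 129; this pair is one of the pairs counted for the class.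

In the case of one more pair from this class, carry the difference at B3LYP/def2-SVP over unchanged; eight times out of ten the difference at B3LYP-D3(BJ)/def2-SVP lies within 1.3 kcal/mol of that; the lower member stays the lower in 1,013 of 1,148 pairs that can be ranked; a difference changes by 0.4 kcal/mol in the median, a reaction energy on its own shifts by 6.8 kcal/mol: at least twice as much; agreement between the two settings is counted; the accuracy of either level is a separate matter.

Held against that rule, this pair's difference changes by 0.8 kcal/mol, within the rule's 1.3 kcal/mol; the ranking is the same both times: the hydrogen member lies lower at B3LYP/def2-SVP and at B3LYP-D3(BJ)/def2-SVP.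

How often such an estimate holds was counted on some computed cases of the class; for further cases it may hold less often.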